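In `C[C:5]1=[CH:9][CH:3]=[CH:1]C1.c1coc(C[CH:7]=[O:4])n1>>C[C@:5]12C[C@H:1]([CH:3]=[CH:9]1)[O:4][C@@H:7]2Cc1ncco1`, the bonds to be made are C5-C7 and C1-O4. Nothing breaks outright as drawn. C5-C9 drops to a single bond, C3-C1 drops to a single bond, C7-O4 drops to a single bond, and C9-C3 rises to a double bond. As drawn, from left to right, this step is a hetero-Diels-Alder reaction of a diene with a heterodienophile. Partner A is `C[C:5]1=[CH:9][CH:3]=[CH:1]C1`, which bears C1, C3, C5 and C9, and partner B is `[O:4]=[CH:7]Cc1ncco1`, which bears O4 and C7.

The surroundings of the reacting atoms differ. C5 bears the methyl group of partner A, whereas C1 bears a hydrogen, and the two are joined through the ring methylene in a five-membered ring. C7 bears a hydrogen and a methylene that links it to the oxazole ring of partner B. In the product, that ring methylene bridges C1 and C5, O4 and C7 form another bridge between them, and C5 has four carbon neighbours. Two questions are open from the drawing. How far has each new bond come at the saddle point, given that one end carries a methyl group and the other does not? And how high does the step lie?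

At the transition state the reacting atoms form a ring of six atoms, and the arrangement is endo. The optimised structure has C5-C7 at 1.98 Å and C1-O4 at 2.04 Å at the transition state, and it is a saddle point with a single imaginary frequency of 538i cm-1. The two new bonds then close to C5-C7 at 1.58 Å at the product end of the path and C1-O4 at 1.46 Å.

To put the progress of these bonds on one scale, bond orders are Wiberg bond orders in the IAO basis, at B3LYP-D3(BJ)/def2-SVP. In the calculation, C5-C7 stands at 54% of its change in bond order at the transition state, and C1-O4 stands at 39% of its change in bond order. The bonds of the diene part show a bond order of 1.29 for C5-C9, a bond order of 1.40 for C3-C1 and a bond order of 1.48 for C9-C3, while the carbon-oxygen bond shows a bond order of 1.39 for C7-O4. On average the two forming bonds stand at 46% of their change in bond order. The path has a single stage, and the transition state is central.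

Energies come next. The setting, unless another is named: free energy (harmonic, 1 atm), PBE0-D3(BJ)/def2-SVP//B3LYP-D3(BJ)/def2-SVP, the gas phase, with a barrier measured from the separated molecules. Which pair of frontier orbitals of the two partners lies closer? The gap from the HOMO of partner A to the LUMO of partner B at B3LYP-D3(BJ)/def2-SVP, 4.5 eV, is smaller than the gap from the HOMO of partner B to the LUMO of partner A at B3LYP-D3(BJ)/def2-SVP, 6.4 eV. What does it cost to bend each partner into its shape at the saddle point? The electronic distortion energy of partner B at B3LYP-D3(BJ)/def2-SVP in the gas phase, 17.8 kcal/mol, is smaller than that of partner A, 24.2 kcal/mol. Between the partners in those shapes, the calculation finds an electronic interaction energy of -29.3 kcal/mol between the two distorted partners at the transition state at B3LYP-D3(BJ)/def2-SVP in the gas phase.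

How high, then, is the step? The computed free-energy profile has a barrier of 26.7 kcal/mol at PBE0-D3(BJ)/def2-SVP//B3LYP-D3(BJ)/def2-SVP in the gas phase, in free energy (harmonic, 1 atm), above the separated molecules. Where does the step end? The two sides are separated by a -0.1 kcal/mol reaction energy at PBE0-D3(BJ)/def2-SVP//B3LYP-D3(BJ)/def2-SVP in the gas phase, in free energy (harmonic, 1 atm), between the separate, relaxed molecules of the two sides. For steps of this kind the more reliable ωB97M-V/def2-TZVP puts the reaction energy about 7 kcal/mol higher than PBE0-D3(BJ)/def2-SVP does, which would make it about +7 kcal/mol in free energy for this step. In free energy the step is therefore uphill, not downhill. For steps much like this one ωB97M-V/def2-TZVP puts the barrier about 7 kcal/mol higher than PBE0-D3(BJ)/def2-SVP does.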